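`C=CC[N+:7](=[CH2:8])[O-:4].C1CC1[CH:9]=[CH2:1]>>C=CC[N:7]1[CH2:8][CH2:1][C@H:9](C2CC2)[O:4]1`

`C=CC[N+:7](=[CH2:8])[O-:4].O=C[CH:9]=[CH2:1]>>C=CC[N:7]1[CH2:8][CH2:1][C@H:9](C=O)[O:4]1`

The pair shown is made of two reactions of a single class: from left to right as drawn, a 1,3-dipolar cycloaddition of a nitrone to an alkene each time.

Both reactions have the same nitrone on the left-hand side, with a double bond C8-N7, a formal positive charge on N7, a formal negative charge on O4 and an allyl group on N7. Its partner in each case is an alkene whose double bond joins the terminal methylene carbon C1 to C9. The right-hand side of each reaction is one molecule, built around a saturated five-membered ring of N7, C8, C1, C9 and O4. Two bonds are new there, in both reactions alike: C8-C1 and O4-C9. C8-N7 drops to a single bond, C1-C9 drops to a single bond, and the formal charges on N7 and O4 are gone. The one group that is changed stands on C9: a cyclopropyl group in the cyclopropyl member and a formyl group in the formyl member. It is attached directly to an atom whose bonds change, on both sides of the reaction: on the left-hand side to the alkene carbon C9, on the right-hand side to the ring carbon C9, which is bonded to O4 and C1.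

Lower means more negative or less positive, and a lower member is named only where the two differ by more than 1.0 kcal/mol; the four numbers rest on the structures optimised in the gas phase; one definition serves both members: right-hand side less left-hand side, taken between the separate, relaxed molecules of the two sides; neither the kind of energy nor the level changes: each number is an electronic reaction energy at B3LYP-D3(BJ)/def2-SVP.

In the gas phase the reaction energy of the cyclopropyl member is -32.2 kcal/mol and that of the formyl member -29.7 kcal/mol; the cyclopropyl member's reaction energy is the lower of the two, by 2.5 kcal/mol.

The cyclopropyl member's reaction energy in a conductor-like polarizable continuum model of toluene amounts to -30.5 kcal/mol, the formyl member's to -27.6 kcal/mol; the two differ by 2.9 kcal/mol, with the cyclopropyl member the lower.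

The formyl member's reaction energy less the cyclopropyl member's equals the energy of an exchange on paper, in which the formyl member's reaction runs forwards and the cyclopropyl member's backwards.

The step from the gas phase to the conductor-like model of toluene changes the reaction energy of the cyclopropyl member by +1.7 kcal/mol and that of the formyl member by +2.1 kcal/mol; the difference between the two changes by 0.4 kcal/mol, from +2.5 kcal/mol to +2.9 kcal/mol.

From 353 reactions of this class 286 pairs were formed and counted: a pair's difference changes by a median of 0.4 kcal/mol, against 2.1 kcal/mol for a reaction energy alone, both as sizes; in eight pairs out of ten the change is 0.7 kcal/mol or less; 195 pairs can be ranked in the gas phase, and in the conductor-like model of toluene the ranking is unchanged in 176, reversed in none and lost, as too close, in 19; that count includes this pair.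

Given a further pair from this class, estimate the difference in the conductor-like model of toluene by the one in the gas phase; eight times out of ten the two lie within 0.7 kcal/mol; the ranking is kept in 176 of 195 ranked pairs; the 0.4 kcal/mol of a difference compares with 2.1 kcal/mol for a reaction energy on its own: at least double; what is measured is the change of medium, not the error of the continuum model.

Held against that rule, this pair's difference changes by 0.4 kcal/mol, within the rule's 0.7 kcal/mol; and the cyclopropyl member keeps the lower reaction energy from the gas phase to the conductor-like model of toluene.

How often such an estimate holds was counted on some computed cases of the class; for further cases it may hold less often.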